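Let us put the two molecules on the board and read them as drawn: `[CH:8]#[N+:9][CH2-:3]` and `COC(=O)[CH:5]=[CH2:4]`. In the left-hand molecule a chain of three atoms runs from C8 through N9 to C3. C8 carries one hydrogen, C3 is a methylene end, and the formal charges stand as plus on N9 and minus on C3. In the right-hand molecule a double bond joins C5 and C4. C5 bears the ester group and one hydrogen, and C4 is a methylene end with two hydrogens.

The chain has two outer atoms, C8 and C3, and the double bond has two carbons, which gives us two ways of pairing them. Here is path 2, as drawn: `[CH:8]#[N+:9][CH2-:3].COC(=O)[CH:5]=[CH2:4]>>COC(=O)[C@@H:5]1[CH:8]=[N:9][CH2:3][CH2:4]1`. On this path C8-C5 and C3-C4 form, and the ester group ends up on the ring carbon beside C8. Now path 1, as drawn: `[CH:8]#[N+:9][CH2-:3].COC(=O)[CH:5]=[CH2:4]>>COC(=O)[C@H:5]1[CH2:3][N:9]=[CH:8][CH2:4]1`. Here C8-C4 and C3-C5 form, and the ester group ends up on the ring carbon beside C3. The two products are `COC(=O)[C@@H:5]1[CH:8]=[N:9][CH2:3][CH2:4]1` and `COC(=O)[C@@H:5]1[CH2:4][CH:8]=[N:9][CH2:3]1`, and each holds a five-membered ring as drawn. In both products a double bond joins C8 to N9, and N9 carries C3 as well. On both paths the bond between C5 and C4 drops to a single bond.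

Three things stay open for us. How long are the new bonds at each saddle point, how high is each barrier, and what differs between the two transition states?

We need our terms on the board for this: by bond order is meant the Wiberg bond order in the IAO basis, by charge the IAO charge, at B3LYP-D3(BJ)/def2-SVP. Let us begin with the pairing of path 2 and its new bonds. C8-C5 at the transition state of path 2, 2.51 Å, is longer than C3-C4, 2.39 Å. Now the other pairing. C3-C5 at the transition state of path 1, 2.68 Å, is longer than C8-C4, 2.32 Å. And how far along the way do these saddle points stand? The transition state is early in both paths.

Next come the heights, and we fix our convention: energies are given in electronic energy at ωB97M-V/def2-TZVP//B3LYP-D3(BJ)/def2-SVP in the gas phase and a barrier is counted from the separated molecules, unless something else is named. With the two saddle points side by side, going from path 2 to path 1 lowers the barrier in electronic energy above the separated molecules at ωB97M-V/def2-TZVP//B3LYP-D3(BJ)/def2-SVP in the gas phase by 1.4 kcal/mol, from 1.8 kcal/mol to 0.4 kcal/mol. For the verdict, path 1 is favoured over path 2, of the paths computed.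

What sets the two transition states apart? We start with the chain. The two paths are about the same in the charge on C8 and the charge on C3, all at the transition state. Where do the charges stand on the two carbons of the double bond? The calculation places a charge of -0.20 e on C5 at the transition state of path 2 and a charge of -0.28 e on C4. The rival saddle point carries a charge of -0.24 e on C4 at the transition state of path 1 and a charge of -0.24 e on C5.

What about the two products, set against each other? The reaction energy in electronic energy between the separate, relaxed molecules of the two sides at ωB97M-V/def2-TZVP//B3LYP-D3(BJ)/def2-SVP in the gas phase on path 2, -75.6 kcal/mol, and that on path 1, -76.4 kcal/mol, are about the same. One further pair of barriers belongs on the board, from the calculation that supplied the geometries. The barrier in electronic energy above the separated molecules at B3LYP-D3(BJ)/def2-SVP in the gas phase on path 2, -0.7 kcal/mol, is higher than that on path 1, -2.3 kcal/mol.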